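The groups at the reacting atoms can be read directly from the reaction as drawn, `Fc1ccc([C:5]#[N+:3][S-:2])cc1.C[C:1]#[C:6]Br>>C[c:1]1[c:5](-c2ccc(F)cc2)[n:3][s:2][c:6]1Br`. The step drawn here, read from left to right, is a 1,3-dipolar cycloaddition of a nitrile sulfide to an alkyne.

The nitrile sulfide, `Fc1ccc([C:5]#[N+:3][S-:2])cc1`, offers a chain of three atoms, C5, N3 and S2. C5 is triply bonded to N3, which carries a formal positive charge. S2 stands at the end of the chain, carries a formal negative charge and bears no substituent. At the other end, C5 bears a phenyl ring with a fluorine para to the point of attachment. The fluorine therefore stands on the ring, several bonds from the reacting atoms. The alkyne, `C[C:1]#[C:6]Br`, has two substituted ends. C1 bears a methyl group and C6 bears a bromine, and the triple bond C1-C6 joins them. Neither carbon of the alkyne carries a hydrogen, and the same is true of C5.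

The drawn product, `C[c:1]1[c:5](-c2ccc(F)cc2)[n:3][s:2][c:6]1Br`, contains a new five-membered ring made of one sulfur, one nitrogen and three carbons. Reading the step forward from the labels, C5-C1 forms, joining the carbon that bears the fluorophenyl group to the carbon that bears the methyl group. S2-C6 forms as well, joining the bare sulfur end of the chain to the carbon that bears the bromine. These are the two new bonds of the step, and both are made in the same step as drawn. No bond breaks. C5-N3, a triple bond in the reactant, becomes a ring bond of the product, and its bond order goes down. C1-C6, also a triple bond in the reactant, likewise becomes a ring bond, and its bond order goes down too.

The nitrogen-sulfur bond stays in place and stands in the ring of the product, and so does the carbon-bromine bond, outside the ring. In the product, the methyl-bearing carbon lies between the aryl-bearing carbon and the bromine-bearing carbon. The bromine-bearing carbon is bonded to sulfur, and the aryl-bearing carbon is bonded to nitrogen. The opposite orientation of the alkyne is no part of this step, and nothing is said of it here.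

Energies are electronic, at B3LYP-D3(BJ)/def2-SVP in the gas phase, counted from the complex of the two partners; how far a bond has come means the share made of its change in Wiberg bond order between the path's two ends. The barrier comes to 17.9 kcal/mol, the reaction energy to -73.1 kcal/mol. The saddle point in numbers: C5-C1 2.42 Å (bond order 0.19) and S2-C6 2.63 Å (bond order 0.24). There the two forming bonds have come 18% of their way on the mean; in its class, 205 steps computed alike, the median is 18% and eight of ten lie between 16% and 20%: this step lies inside that span. Of these steps the half with a reaction energy of -75.4 kcal/mol or under has its saddle points at a median of 17%, the other half at 19%: in this class the bonds have come less far at the saddle points of the more downhill steps; this step is of the less downhill half. Three classes, computed alike and ordered by their median reaction energies, each with that median and, behind it, the median of how far the bonds have come at its saddle points: this step's class, 205 steps: -75.4 kcal/mol, 18%; a transfer of two hydrogens from an amine borane to an imine, 36 steps: -19.1 kcal/mol, 38%; an azide-tetrazole ring closure, 382 steps: +0.9 kcal/mol, 36%. With the geometries unchanged, a better level, ωB97M-V/def2-TZVP, gives this step a reaction energy of -82.5 kcal/mol. At ωB97M-V/def2-TZVP the median reaction energy for this step's class would be about -83 kcal/mol in place of -75.4 kcal/mol. At ωB97M-V/def2-TZVP the median reaction energy for the azide-tetrazole ring closure would be about -5 kcal/mol in place of +0.9 kcal/mol, so over half of the steps counted for it are downhill, not uphill.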